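`C/[N:8]=[C:6](C)/[CH:4]=[C:7](/C)[O:9][C:1](=O)c1cccnc1`

In both reactions the chain is the same. N8 bears a methyl group and is double-bonded to C6; C6 bears a methyl group and is joined to C4; C4 is double-bonded to C7; C7 bears a methyl group and O9. O9 holds the carbonyl carbon C1. In both reactions N8-C1 forms and O9-C1 breaks, in the same step, and C1 passes with its ring from oxygen to nitrogen. Along the chain, C6-C4 rises to a double bond, C7-O9 rises to a double bond, N8-C6 drops to a single bond and C4-C7 drops to a single bond.

One thing differs, the ring on C1: the 3-pyridyl member is `C/[N:8]=[C:6](C)/[CH:4]=[C:7](/C)[O:9][C:1](=O)c1cccnc1`, and the 3-furyl member is `C/[N:8]=[C:6](C)/[CH:4]=[C:7](/C)[O:9][C:1](=O)c1ccoc1`. The ring is attached directly to C1, the atom at which the forming and the breaking bond meet. The ring's own atoms make and break nothing.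

What has to be known? Does a change on that atom reach the barrier at all, and by how much? Does it show at N8-C1, at O9-C1, at both or at neither? Does it reach the end of the step?

An energy means nothing until its terms are fixed: the level is ωB97M-V/def2-TZVP//B3LYP-D3(BJ)/def2-SVP in the gas phase and the energies are given in electronic energy, unless something else is named; a barrier is counted from the reactant at its lowest located minimum. With that settled, the barrier can be addressed. Going from the 3-furyl member to the 3-pyridyl member lowers the barrier in electronic energy above the reactant at its lowest located minimum at ωB97M-V/def2-TZVP//B3LYP-D3(BJ)/def2-SVP in the gas phase by 1.4 kcal/mol, from 8.1 kcal/mol to 6.7 kcal/mol.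

A gap in the barriers calls for a look at the saddle points themselves. Progress along a bond needs a definition: by bond order is meant the Wiberg bond order in the IAO basis, at B3LYP-D3(BJ)/def2-SVP. The ring stands on the atom shared by N8-C1 and O9-C1, and these two bonds are the ones to inspect, each by its length and by its share of the change in bond order. The two members are about the same in the N8-C1 distance, the O9-C1 distance, the share of its change in bond order that N8-C1 has made and the share of its change in bond order that O9-C1 has made, all at the transition state.

How far along the path do the two saddle points stand? The transition state is early in both members.

And where does each step end? The reaction energy in electronic energy between the separate, relaxed molecules of the two sides at ωB97M-V/def2-TZVP//B3LYP-D3(BJ)/def2-SVP in the gas phase for the 3-furyl member, -8.6 kcal/mol, and that for the 3-pyridyl member, -8.5 kcal/mol, are about the same.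

One check is left: what do the two barriers look like when the energies come from the method used for the geometries? The barrier in electronic energy above the reactant at its lowest located minimum at B3LYP-D3(BJ)/def2-SVP in the gas phase for the 3-furyl member, 6.8 kcal/mol, is higher than that for the 3-pyridyl member, 5.6 kcal/mol.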